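`c1cc([Se:4]c2ccncc2)ccn1.C[C:9](=[O:7])[O:6][OH:8]`

Start with what sits on the reacting atoms. Se4 carries two pyridine rings, each bonded through the ring carbon across from its nitrogen. O8 is the outer oxygen of the peroxide group: it carries H8 and is joined to O6. O6 sits on C9, the acetyl carbon, which also bears the carbonyl oxygen O7 and a methyl group. The reaction as drawn is `c1cc([Se:4]c2ccncc2)ccn1.C[C:9](=[O:7])[O:6][OH:8]>>c1cc([Se:4](c2ccncc2)=[O:8])ccn1.C[C:9]([OH:7])=[O:6]`. As drawn, from left to right, this step is an oxidation of a selenide to the selenoxide by a peracid. Reading the two sides, Se4-O8 forms, O8-O6 breaks, O8-H8 breaks and H8-O7 forms. The acid on the right has the former H8 on O7, and O6 is drawn as its carbonyl oxygen.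

The forecaster pictured one concerted step with O8 passing to selenium while H8 passes to O7. The forecaster reasoned that the acetyl group would make O8 strongly electrophilic. The forecaster reasoned that the pyridine rings would make selenium a somewhat weaker nucleophile, and it judged that the barrier should allow for this. The forecaster reasoned that swapping a weak peroxide bond for a strong selenium-oxygen bond would be strongly exothermic, and it concluded that the transition state should come early. Selenium attack and peroxide cleavage were expected to lead, with O8-H8 loosening before H8-O7 forms. The forecaster expected a single transition state on a path of two stages, with the heavy atoms moving and then a late proton hop.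

What follows is electronic energy at B3LYP-D3(BJ)/def2-SVP in the gas phase wherever nothing else is named, with each barrier counted from the complex of the two partners. By bond order is meant the Wiberg bond order in the IAO basis.

Follow the path by Se4-O8, H8-O7, O8-H8 and O8-O6. 36% into the stretch of the path in which the bonds change, the electronic energy at B3LYP-D3(BJ)/def2-SVP in the gas phase stands at 16.3 kcal/mol above the complex of the two partners; Se4-O8 is 2.25 Å long (bond order 0.43), H8-O7 is 1.68 Å long (0.13), O8-H8 is 1.00 Å long (0.73), O8-O6 is 1.81 Å long (0.52). Where does the transition state lie? The transition state comes at 36% of the stretch of the path in which the bonds change. The blind forecast that the transition state would be early holds: the four forming and breaking bonds have made 25% of their change in bond order at the transition state, on average: by that measure (under 40% early, over 60% late) it is early; where it lies on the way, in per cent of the stretch, is another measure.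

The climb to that saddle point comes out as a barrier of 24.7 kcal/mol in electronic energy above the complex of the two partners at ωB97M-V/def2-TZVP//B3LYP-D3(BJ)/def2-SVP in the gas phase. Beside that stands a barrier of 16.3 kcal/mol in electronic energy above the complex of the two partners at B3LYP-D3(BJ)/def2-SVP in the gas phase. The blind forecast of 14.0 kcal/mol for the barrier in electronic energy above the complex of the two partners at B3LYP-D3(BJ)/def2-SVP in the gas phase lies 2.3 kcal/mol under the calculated value.

How do the two bonds that O8 gives up compare along the path? Along the path O8-H8 lags behind O8-O6. O8-O6 is half changed at 39% of the stretch of the path in which the bonds change, and O8-H8 is half changed at 88% of that stretch. At H8, the blind forecast that O8-H8 would change before H8-O7 along the path does not hold: along the path H8-O7 and O8-H8 change together. The forecast that the path would run in two stages does not hold: along the path the bonds change in one stage.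

The next place to look is the pair Se4-O8 and O8-O6. 77% into the stretch of the path in which the bonds change, the electronic energy at B3LYP-D3(BJ)/def2-SVP in the gas phase stands at 8.4 kcal/mol above the complex of the two partners; Se4-O8 is 1.88 Å long (bond order 0.84), H8-O7 is 1.52 Å long (0.25), O8-H8 is 1.08 Å long (0.61), O8-O6 is 2.22 Å long (0.14). At 77% of that stretch the path is not yet at its end: the energy there lies 38.2 kcal/mol above the minimum at the product end of the path. The whole path has a reaction energy in electronic energy between the minima at the two ends of the path at B3LYP-D3(BJ)/def2-SVP in the gas phase that comes to -29.8 kcal/mol.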